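In `CC[C:1](/[CH:2]=[C:8](/C)[O:3][C:4](C)=O)=[N:5]\C>>CC/[C:1](=[CH:2]/[C:8](C)=[O:3])[N:5](C)[C:4](C)=O`, an acetyl group sits on O3, with C4 as its carbonyl carbon, and a methyl group sits on N5. As drawn, from left to right, this step is a 1,5-shift of an acyl group from oxygen to nitrogen. The reactant is an enol acetate: O3 stands on C8, which also bears a methyl group and a double bond to C2. C2 carries one hydrogen and is joined to C1, which bears an ethyl group and a double bond to N5, the nitrogen of an imine. The chain O3, C8, C2, C1, N5 joins the atom that C4 leaves to the atom that receives it. The new bond N5-C4 forms and O3-C4 breaks. In the same step, C8-O3 rises to a double bond and C2-C8 drops to a single bond, while C1-C2 rises to a double bond and N5-C1 drops to a single bond. The product has a ketone carbonyl at C8 and an amide at N5, and its nitrogen carries three carbon groups: the acetyl group, the methyl group and the alkenyl chain through C1. A solvent model enters by single points alone, on the geometries optimised in the gas phase; a barrier is counted from the reactant at its lowest located minimum; the barriers told here are electronic energies, all at B3LYP-D3(BJ)/def2-SVP. In the gas phase this step's barrier is 5.8 kcal/mol; in a conductor-like polarizable continuum model of acetonitrile it is 3.1 kcal/mol: a change of -2.7 kcal/mol. With 155 steps of this class counted, the median of the shifts is -1.8 kcal/mol, and -2.9 kcal/mol to -0.5 kcal/mol is the span of eight in ten; this step, itself counted, lies within that span. When a further step of the class is taken up, the barrier in the gas phase less 1.8 kcal/mol serves as the estimate of the one in the conductor-like model of acetonitrile, in most cases within 1.3 kcal/mol (so far does the span reach from its median); the margin speaks of the shift alone and leaves open whether the continuum model is right; at 1.3 kcal/mol the margin is over half of the median's 1.8 kcal/mol: the rule says which way the barrier shifts rather than how far. This step's barrier by the rule is 5.8 kcal/mol less 1.8 kcal/mol, which is 4.0 kcal/mol; the barrier computed in the conductor-like model of acetonitrile is 3.1 kcal/mol; the two lie 0.9 kcal/mol apart, inside the margin; had nothing been taken off, 2.7 kcal/mol would lie between the two.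

How often such an estimate holds was counted on some computed cases of the class; for further cases it may hold less often.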